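Bonds to track in `O=C1CC[N+:1](=[CH2:9])[N-:5]1.C1CC1[CH:3]=[CH2:4]>>O=C1CC[N:1]2[CH2:9][C@@H:3](C3CC3)[CH2:4][N:5]12`: C9-C3 forms, N5-C4 forms, C9-N1 drops to a single bond, C3-C4 drops to a single bond. As drawn, from left to right, this step is a 1,3-dipolar cycloaddition of an azomethine imine to an alkene.

On the left, `[CH2:9]=[N+:1]1CCC(=O)[N-:5]1` is built on a five-membered lactam ring with its two nitrogens adjacent. N1 is the ring nitrogen with the formal plus charge, and the exocyclic methylene carbon C9 is doubly bonded to it. N5 has the formal minus charge and is the amide nitrogen, with the ring carbonyl group on it. The alkene `[CH2:4]=[CH:3]C1CC1` has a cyclopropyl group on C3, along with one hydrogen, and C4 is its unsubstituted methylene end. As drawn, the pairing joins the methylene carbon C9 to the substituted alkene carbon C3, and the negatively charged N5 to the unsubstituted end C4. On the right stands a single neutral molecule, `O=C1CC[N:1]2[CH2:9][C@@H:3](C3CC3)[CH2:4][N:5]12`, with no formal charges left. It is bicyclic: two five-membered rings fused, with the bond between N1 and N5 shared by both. C3 is a stereocentre in the product, drawn with one configuration, and the cyclopropyl group is its only substituent other than hydrogen.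

Both reaction energies are taken between the separate, relaxed molecules of the two sides, the reactant side's energy being taken off the product side's; throughout this class two molecules become one; everything here is at B3LYP-D3(BJ)/def2-SVP in the gas phase, the geometries and harmonic frequencies too. In electronic energy the reaction energy is -41.9 kcal/mol, with zero-point energy -36.8 kcal/mol: this step's correction comes to +5.1 kcal/mol. Every vibration keeps some energy even at absolute zero, its zero-point energy; two molecules end as one, so free motion has turned into further vibrations, and the product side holds more zero-point energy. Class aside, over 22,029 computed steps in which two molecules become one, none larger than 28 non-hydrogen atoms, the corrections have their median at +4.5 kcal/mol; +3.4 kcal/mol to +5.6 kcal/mol holds four in five; for a step whose class is not counted, that gives: electronic reaction energy plus 4.5 kcal/mol, margin 1.1 kcal/mol. That margin comes from the classes counted, most of them cycloadditions, and holds less often outside them. Narrowed to this class (238 counted steps) the median correction is +4.7 kcal/mol and four in five fall between +4.3 kcal/mol and +5.1 kcal/mol; the step told here stands at the upper end of that range. The reaction energy with zero-point energy of a further step of this class is estimated by its electronic reaction energy plus 4.7 kcal/mol, the margin being 0.4 kcal/mol, that range's farthest reach from its median; it is the correction's spread that the margin measures: how accurate the reaction energy is at this level is another matter. Worked on this step, the rule by the count of molecules gives -37.4 kcal/mol; computed: -36.8 kcal/mol; 0.6 kcal/mol apart, inside the count's margin of 1.1 kcal/mol. The class's rule on this step: -41.9 kcal/mol plus 4.7 kcal/mol gives -37.2 kcal/mol, 0.4 kcal/mol from the computed -36.8 kcal/mol, inside the class's margin of 0.4 kcal/mol; on this step the class's rule is the closer of the two.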